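`CC(C)(c1ccco1)[C:9]#[CH:7].C[BH:5]C>>CC(C)(c1ccco1)[C:9](=[CH2:7])[B:5](C)C`

`CC(C)(CC#N)[C:9]#[CH:7].C[BH:5]C>>CC(C)(CC#N)[C:9](=[CH2:7])[B:5](C)C`

The two reactions shown share their class: either one, taken from left to right as drawn, is a hydroboration of an alkyne by a free monomeric borane, boron and hydrogen adding to one side over four centres.

The one change between the two structures is the group on the quaternary carbon of the alkyne: the 2-furyl member carries a furan ring there, joined through the ring carbon next to oxygen, and the cyanomethyl member carries a methylene bearing a cyano group. On the left-hand side of each reaction stand two molecules, a terminal alkyne and dimethylborane. In the alkyne, C7 is the end carbon, and C9 is the inner carbon, bonded to the quaternary carbon. In the borane, B5 carries H5. On the right-hand side of each reaction stands one molecule, an alkenylborane. The bond changes are the same in both members. The right-hand side has two bonds that the left-hand side lacks, C9-B5 and C7-H5. B5-H5 is gone. C9-C7 is a triple bond on the left-hand side and a double bond on the right-hand side, and C7 has become a methylene end. On both sides the changed group stands on the quaternary carbon, and that one carbon separates it from C9.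

Lower means further towards the negative; at 1.0 kcal/mol or less apart, two reaction energies are too close to call; one definition serves both members: right-hand side less left-hand side, taken between the separate, relaxed molecules of the two sides; the four numbers rest on the structures optimised in the gas phase; the reaction energies compared are electronic ones, from the single level B3LYP-D3(BJ)/def2-SVP. In the gas phase the 2-furyl member shows a reaction energy of -51.7 kcal/mol, the cyanomethyl member one of -49.5 kcal/mol: a difference of 2.2 kcal/mol, and the 2-furyl member lies lower. For the reaction energy in a conductor-like polarizable continuum model of toluene the calculation returns -50.8 kcal/mol for the 2-furyl member and -48.4 kcal/mol for the cyanomethyl member; the two differ by 2.4 kcal/mol, with the 2-furyl member the lower. On paper, the cyanomethyl member's reaction forwards and the 2-furyl member's backwards add up to an exchange, whose energy is the cyanomethyl member's reaction energy less the 2-furyl member's. As the medium changes, the 2-furyl member's reaction energy shifts by +0.9 kcal/mol, the cyanomethyl member's by +1.1 kcal/mol; the difference reads +2.2 kcal/mol in the gas phase and +2.4 kcal/mol in the conductor-like model of toluene and so changes by 0.2 kcal/mol. For 75 pairs from 50 reactions of the class, a reaction energy shifts by 1.1 kcal/mol in the median, a difference by 0.2 kcal/mol (sizes only); eight in ten differences change by 0.2 kcal/mol at most; a lower member is named in the gas phase in 50 pairs; in the conductor-like model of toluene that member stays lower in 49, gives way in none, and the call is too close in 1; this pair is part of that count. On a further pair from this class, the difference in the gas phase is kept as the estimate in the conductor-like model of toluene, with 0.2 kcal/mol either way covering eight cases out of ten; the ranking is kept in 49 of 50 ranked pairs; single reaction energies are shifted at least twice as much, 1.1 kcal/mol against 0.2 kcal/mol in the median; what is measured is the change of medium, not the error of the continuum model. In this pair the difference changes by 0.2 kcal/mol, within the rule's 0.2 kcal/mol; in the gas phase as in the conductor-like model of toluene, the lower reaction energy belongs to the 2-furyl member.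

How often such an estimate holds was counted on some computed cases of the class; for further cases it may hold less often.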